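`CCOC(=O)[CH2:5]/[CH:11]=[CH:2]\[CH:1]=[CH:10]/[CH:6]=[CH2:8]>>CCOC(=O)/[CH:5]=[CH:11]/[CH:2]=[CH:1]\[CH:10]=[CH:6]/[CH3:8]`

`NC(=O)[CH2:5]/[CH:11]=[CH:2]\[CH:1]=[CH:10]/[CH:6]=[CH2:8]>>NC(=O)/[CH:5]=[CH:11]/[CH:2]=[CH:1]\[CH:10]=[CH:6]/[CH3:8]`

Each of the two reactions drawn here, read from left to right, is a [1,7]-sigmatropic hydrogen shift.

The one change between the two structures is the group on C5: the ethoxycarbonyl member carries an ethyl ester there, the carbamoyl member an unsubstituted amide. Each reactant is an open chain of seven carbons, running C5, C11, C2, C1, C10, C6, C8. C5 is a saturated carbon with two hydrogens, one of them H5, and the carbonyl carbon of the group is attached to it. The rest of the chain holds three conjugated double bonds, C11-C2, C1-C10 and C6-C8, and C8 is a methylene end.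

In both reactions H5-C5 breaks and H5-C8 forms, so H5 passes from one end of the chain to the other. C11-C2, C1-C10 and C6-C8 drop to single bonds; C5-C11, C2-C1 and C10-C6 rise to double bonds.

The changed group sits directly on a reacting atom: C5 is the carbon that gives up H5. The atoms of the group itself are in none of the bonds that form or break. In each product C8 is a methyl end, and the carbonyl of the group stands in conjugation with all three double bonds. The ethoxycarbonyl member's product stays an ethyl ester, the carbamoyl member's an unsubstituted amide.

Which barrier is the lower is said only for gaps over 1.0 kcal/mol; the numbers compared are barriers at B3LYP-D3(BJ)/def2-SVP in the gas phase; the zero of both barriers is the reactant at its lowest located minimum; each structure is optimised at B3LYP-D3(BJ)/def2-SVP, and the harmonic frequencies are computed on it at the same level; a free energy here means 298.15 K and an ideal gas at 1 atm for every molecule.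

In electronic energy the barrier is 17.5 kcal/mol for the ethoxycarbonyl member and 18.9 kcal/mol for the carbamoyl member, a gap of 1.4 kcal/mol with the ethoxycarbonyl member as the lower.

In free energy, the ethoxycarbonyl member has a barrier of 16.8 kcal/mol and the carbamoyl member one of 18.1 kcal/mol; between the two lies a gap of 1.3 kcal/mol, the ethoxycarbonyl member being the lower.

From electronic energy to free energy the ethoxycarbonyl member's barrier moves by -0.7 kcal/mol and the carbamoyl member's by -0.8 kcal/mol; with its sign, as the carbamoyl member's barrier less the ethoxycarbonyl member's, the gap reads +1.4 kcal/mol and then +1.3 kcal/mol: a move of 0.1 kcal/mol.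

With 164 pairs of 66 reactions of this class counted, by size, the median move is 0.7 kcal/mol for a barrier and 0.3 kcal/mol for a gap, and eight gaps of ten move by 0.7 kcal/mol or less; 102 of the pairs have a gap that is called in electronic energy: in free energy the order is kept in 79 of these, turned round in none and too close to call in 23; this pair is one of those counted.

As for a further pair of this class, carry the gap over from electronic energy to free energy unchanged and allow 0.7 kcal/mol, which covers eight cases of ten; against a gap's 0.3 kcal/mol, a barrier's own median move is 0.7 kcal/mol: twice as much or more; how true the harmonic treatment is lies outside these numbers.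

For this pair the gap's move is 0.1 kcal/mol: within the 0.7 kcal/mol of eight in ten; the ethoxycarbonyl member has the lower barrier in electronic energy and in free energy alike: the order holds.

How often such an estimate holds was counted on some computed cases of the class; for further cases it may hold less often.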